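`[CH3:9][n:2]1[cH:7][cH:1][cH:10][cH:8]1`

Four atoms make up the ring in which the bonds change at the saddle point: H9, C9, N2 and C7. The starting material is `[CH3:9][n:2]1[cH:7][cH:1][cH:10][cH:8]1`, a five-membered ring with a methyl group on its nitrogen. C9 is that methyl carbon, N2 is the ring nitrogen, and C7 is the ring carbon next to it. In the step `[CH3:9][n:2]1[cH:7][cH:1][cH:10][cH:8]1>>[CH2:7]1[CH:1]=[CH:10][CH:8]=[N+:2]1[CH2-:9]` one methyl hydrogen crosses over the nitrogen to the neighbouring carbon. The bond C9-H9 breaks and the bond C7-H9 forms. The product is `[CH2-:9][N+:2]1=[CH:8][CH:10]=[CH:1][CH2:7]1`. As drawn, it carries a negative formal charge on C9 and a positive one on N2, and C7 now holds two hydrogens. The double bonds in the ring have also moved: C7-C1 drops to a single bond, C1-C10 rises to a double bond, C10-C8 drops to a single bond, and C8-N2 rises to a double bond.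

For someone who plans reactions, the first question is plain: how high is the barrier for this hydrogen shift? The second one is just as practical: how much does the answer depend on the method that is chosen? To read any number here, one convention is needed: barriers are counted from the minimum at the reactant end of the path; unless something else is named they are given in electronic energy, in the gas phase, at B3LYP-D3(BJ)/def2-SVP.

For the hydrogen shift the calculation gives a 93.6 kcal/mol barrier in electronic energy above the minimum at the reactant end of the path at B3LYP-D3(BJ)/def2-SVP in the gas phase. The product end of the path lies at a reaction energy of 46.6 kcal/mol in electronic energy between the minima at the two ends of the path at B3LYP-D3(BJ)/def2-SVP in the gas phase.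

Now the other methods, one functional after another. The closest relative by name keeps the functional and the basis set and leaves out the dispersion term. There the calculation gives a 94.0 kcal/mol barrier in electronic energy above the minimum at the reactant end of the path at B3LYP/def2-SVP//B3LYP-D3(BJ)/def2-SVP in the gas phase, and going from B3LYP-D3(BJ)/def2-SVP to B3LYP/def2-SVP//B3LYP-D3(BJ)/def2-SVP, in electronic energy in the gas phase, moves the barrier, counted from the minimum at the reactant end of the path, by 0.4 kcal/mol, which counts as about the same. For the product it gives a reaction energy of 47.0 kcal/mol in electronic energy between the minima at the two ends of the path at B3LYP/def2-SVP//B3LYP-D3(BJ)/def2-SVP in the gas phase.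

What happens with a different functional and another basis set? The calculation then gives a 99.3 kcal/mol barrier in electronic energy above the minimum at the reactant end of the path at M06-2X/def2-TZVP//B3LYP-D3(BJ)/def2-SVP in the gas phase. Against the starting number, going from B3LYP-D3(BJ)/def2-SVP to M06-2X/def2-TZVP//B3LYP-D3(BJ)/def2-SVP, in electronic energy in the gas phase, raises the barrier, counted from the minimum at the reactant end of the path, by 5.7 kcal/mol. The product comes with a reaction energy of 50.7 kcal/mol in electronic energy between the minima at the two ends of the path at M06-2X/def2-TZVP//B3LYP-D3(BJ)/def2-SVP in the gas phase.

One method remains, and it shares its basis set with the one just described. For the hydrogen shift it gives a 98.0 kcal/mol barrier in electronic energy above the minimum at the reactant end of the path at ωB97M-V/def2-TZVP//B3LYP-D3(BJ)/def2-SVP in the gas phase, with a reaction energy of 51.6 kcal/mol in electronic energy between the minima at the two ends of the path at ωB97M-V/def2-TZVP//B3LYP-D3(BJ)/def2-SVP in the gas phase. As for the change against the starting number, going from B3LYP-D3(BJ)/def2-SVP to ωB97M-V/def2-TZVP//B3LYP-D3(BJ)/def2-SVP, in electronic energy in the gas phase, raises the barrier, counted from the minimum at the reactant end of the path, by 4.4 kcal/mol.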